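`O=[C:5]1[CH2:9][CH:7]=[CH:3][CH2:8][O:1]1>>O=[C:5]=[O:1].[CH2:9]=[CH:7][CH:3]=[CH2:8]`

`O=[C:5]1[CH2:9][C:7](c2c(F)c(F)c(F)c(F)c2F)=[CH:3][CH2:8][O:1]1>>O=[C:5]=[O:1].Fc1c(F)c(F)c([C:7](=[CH2:9])[CH:3]=[CH2:8])c(F)c1F`

The pair shown is made of two reactions of a single class: from left to right as drawn, a retro-hetero-Diels-Alder loss of carbon dioxide from a 3,6-dihydro-2-pyranone to a diene each time.

One thing separates the two starting rings: C7 carries a hydrogen atom in the hydrogen member and a pentafluorophenyl group in the pentafluorophenyl member. On the left-hand side of each reaction stands one molecule, a six-membered ring of O1, C5, C9, C7, C3 and C8, with a carbonyl oxygen on C5 and a carbon-carbon double bond between C7 and C3. On the right-hand side stand two molecules: carbon dioxide, built from C5, O1 and the carbonyl oxygen, and an open-chain diene that runs C9, C7, C3, C8. In both members, C9-C5 breaks and C8-O1 breaks, and the ring is gone. On the right, C9-C7 rises to a double bond, as do C3-C8 and O1-C5, and C7-C3 drops to a single bond. On the left, the changed group sits directly on C7, an atom whose bonds change. That carbon is next to C3 and next to C9, one end of the broken C9-C5 bond, and C8 lies two bonds away from it. On the right, the group sits on an inner carbon of the diene, with the C9-C7 double bond on one side and the C7-C3 single bond on the other; the carbon dioxide carries no part of it.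

The four reaction energies are computed at B3LYP-D3(BJ)/def2-SVP for the gas phase; a difference of 1.0 kcal/mol or less is too close to call; above that, the lower reaction energy is the more negative or less positive one; the four numbers rest on the structures optimised at B3LYP-D3(BJ)/def2-SVP, on which the harmonic frequencies are computed at the same level; either member's reaction energy is a difference between the separate, relaxed molecules of the two sides: right-hand side less left-hand side; free energy is meant at 298.15 K, with each molecule as an ideal gas at 1 atm; one molecule ends as two in both reactions: translation and rotation are gained at the cost of vibration, a gain of entropy that the free energy counts and the electronic energy does not.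

In electronic energy, 1.4 kcal/mol is computed as the reaction energy of the hydrogen member, 3.1 kcal/mol as that of the pentafluorophenyl member; the difference comes to 1.7 kcal/mol, and the lower value belongs to the hydrogen member.

The hydrogen member's reaction energy in free energy amounts to -12.2 kcal/mol, the pentafluorophenyl member's to -11.6 kcal/mol: too close to call, the difference being 0.6 kcal/mol.

Subtracting the hydrogen member's reaction energy from the pentafluorophenyl member's gives the energy of a formal exchange: the pentafluorophenyl member's reaction forwards, the hydrogen member's backwards.

The hydrogen member's reaction energy shifts by -13.6 kcal/mol between electronic energy and free energy; the pentafluorophenyl member's shifts by -14.7 kcal/mol: the difference goes from +1.7 kcal/mol to +0.6 kcal/mol, a change of 1.1 kcal/mol.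

For 300 pairs from 247 reactions of the class, 0.5 kcal/mol is the median size of a difference's change, 14.4 kcal/mol that of a reaction energy's shift; in eight pairs out of ten the change is 1.2 kcal/mol or less; ranking is possible in electronic energy for 215 pairs: in free energy the ranking comes out the same in 176, opposite in 1, too close to call in 38; this pair is part of that count.

On a further pair from this class, take the difference as it stands in electronic energy and use that value in free energy: eight pairs out of ten stay within 1.2 kcal/mol; of the 215 ranked pairs the ranking survives in 176; single reaction energies are shifted at least twice as much, 14.4 kcal/mol against 0.5 kcal/mol in the median; what is measured is the change of the kind of energy, not the error of the harmonic treatment.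

For this pair the rule is off by 1.1 kcal/mol, a miss within the 1.2 kcal/mol that covers eight pairs in ten; and a ranking is possible in electronic energy (the hydrogen member lower) but not in free energy.

How often such an estimate holds was counted on some computed cases of the class; for further cases it may hold less often.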